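Student: When allyl azide adds to bromopropyne, what happens bond by bond along the way to the triazole?

Let us begin at the reactant end, with two separate molecules and nothing yet joined between them. The azide is `C=CC[N:3]=[N+:9]=[N-:6]`. Its chain of three nitrogens runs from N3, which carries the allyl group, through N9, drawn with a positive formal charge, to the terminal N6, drawn with a negative one. The alkyne is `C[C:2]#[C:8]Br`. Here C2 bears the methyl group and C8 bears the bromine. The product is `C=CC[n:3]1[n:9][n:6][c:8](Br)[c:2]1C`, a five-membered ring made of three nitrogens and two carbons.

Comparing the drawings tells us what has to happen. N3-C2 forms, and N6-C8 forms. That places the methyl-bearing carbon next to the allyl-bearing nitrogen, and the bromine-bearing carbon next to the former terminal nitrogen. The triple bond C2-C8 becomes part of the ring.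

Three things are open. Where along the way does the transition state lie? How far has each of the two new bonds come when the system gets there? And how high is the barrier?

Two conventions are needed for the walk. On energies, barriers are counted from the complex of the two partners; unless something else is named they are given in electronic energy, in the gas phase, at B3LYP-D3(BJ)/def2-SVP. On bonding, by bond order is meant the Wiberg bond order in the IAO basis.

Now look at the two gaps between the ends of the azide and the two alkyne carbons, near the start of the path: at 2% of the stretch of the path in which the bonds change the electronic energy at B3LYP-D3(BJ)/def2-SVP in the gas phase is 14.4 kcal/mol above the complex of the two partners, with N3-C2 at 2.46 Å (bond order 0.07), N6-C8 at 2.54 Å (0.07).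

Next, the top of the energy profile. In the calculation, the transition state lies at 28% of the stretch of the path in which the bonds change. As a description of that position, judged by how far the bond changes have come, the transition state is early.

Is one of the two new bonds further along than the other at that point? By the computed bond orders, N6-C8 and N3-C2 are about equally far along at the transition state. A related question is whether the route stops anywhere between the partners and the ring; the computed profile says that the path has a single stage.

How high is the top, then? The path's own level yields a barrier in electronic energy above the complex of the two partners at B3LYP-D3(BJ)/def2-SVP in the gas phase that comes to 20.4 kcal/mol. A second energy evaluation on the same geometries gives a barrier in electronic energy above the complex of the two partners at ωB97M-V/def2-TZVP//B3LYP-D3(BJ)/def2-SVP in the gas phase that comes to 24.2 kcal/mol.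

Last, go to the product end and look once more at the same two contacts, which are now ring bonds: at 97% of the stretch of the path in which the bonds change the electronic energy at B3LYP-D3(BJ)/def2-SVP in the gas phase is 52.6 kcal/mol below the complex of the two partners, with N3-C2 at 1.48 Å (bond order 1.14), N6-C8 at 1.41 Å (1.25).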